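Bonds to make and bonds to break come first, and the drawing holds them all: `COC(=O)C[C:6]#[N+:7][S-:8].CS[C:1](C)=[CH2:9]>>COC(=O)C[C:6]1=[N:7][S:8][C@@:1](C)(SC)[CH2:9]1`. The step drawn here, read from left to right, is a 1,3-dipolar cycloaddition of a nitrile sulfide to an alkene. C6-C9 and S8-C1 are the two new bonds. No bond breaks outright: C6-N7, drawn triple on the left, is drawn double in the product, and C9-C1 drops to a single bond. The nitrile sulfide `COC(=O)C[C:6]#[N+:7][S-:8]` is also a methyl ester, with one methylene group between the ester carbonyl and C6. Its reacting end is the chain C6, N7, S8, with a formal plus charge on N7 and a formal minus charge on S8. The alkene `[CH2:9]=[C:1](C)SC` has C9 as a bare methylene end, while C1 carries a methyl group and a methylthio group. The product `COC(=O)C[C:6]1=[N:7][S:8][C@@:1](C)(SC)[CH2:9]1` is a neutral molecule with a five-membered ring of three carbons, one nitrogen and one sulfur. The formal charges of the left side are gone from it. C1 is now bonded to S8, C9, the methyl group and the methylthio group. These are four different groups, and the drawing gives that stereocentre one configuration. A reaction energy is the difference between the separate, relaxed molecules of the two sides; the geometries come from B3LYP-D3(BJ)/def2-SVP and stay the same at both levels; electronic energies in the gas phase are used throughout. From B3LYP-D3(BJ)/def2-SVP to ωB97M-V/def2-TZVP this step's reaction energy goes from -48.7 kcal/mol to -54.9 kcal/mol; the shift is -6.2 kcal/mol. Over 792 counted steps of this class, the median shift is -7.6 kcal/mol and eight of ten fall between -9.4 kcal/mol and -6.3 kcal/mol; this step, one of those counted, lies over that span. Given a further step of the class, the reaction energy at ωB97M-V/def2-TZVP is estimated as the one at B3LYP-D3(BJ)/def2-SVP less 7.6 kcal/mol, allowing 1.8 kcal/mol (how far that span reaches from its median); it is the shift's spread that the margin measures: how near either level comes to the true value is another matter. On this step: -48.7 kcal/mol less 7.6 kcal/mol gives -56.3 kcal/mol, against -54.9 kcal/mol at ωB97M-V/def2-TZVP; the two values lie 1.4 kcal/mol apart, inside the margin; since the margin is the span's longer side, a step beyond the end nearer the median can still lie inside it.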